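`C=C[C:1](C(=O)OC)=[N+:3]=[N-:8].C[C:7]#[C:4]C=O`

Five atoms make the ring I have to watch: C1, N3, N8, C4 and C7. Here is the step as drawn: `C=C[C:1](C(=O)OC)=[N+:3]=[N-:8].C[C:7]#[C:4]C=O>>C=C[C@@:1]1(C(=O)OC)[N:3]=[N:8][C:4](C=O)=[C:7]1C`. The step drawn here, read from left to right, is a 1,3-dipolar cycloaddition of a diazo compound to an alkyne.

I read the left side. C1 carries a vinyl group and the ester group, and it is double-bonded to N3. N3 is double-bonded to N8, the terminal nitrogen. N3 bears the formal plus charge and N8 the formal minus charge. Now the partner. C7 carries a methyl group, C4 carries an aldehyde group, and the two are joined by a triple bond.

I read the right side. C1 is now bonded to C7, and N8 is now bonded to C4, so the five atoms close a ring. That makes two new bonds: C1-C7 forms and N8-C4 forms. The ring holds both of them. C1-N3 drops to a single bond. C7-C4 is drawn triple on the left and double on the right. C1 ends up with four single bonds: to the vinyl group, the ester group, N3 and C7. C4 keeps the aldehyde group and C7 keeps the methyl group, so these two groups stand on neighbouring ring atoms.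

I have the structures. Now I fix my terms. By bond order is meant the Wiberg bond order in the IAO basis. Here the level is B3LYP-D3(BJ)/def2-SVP in the gas phase, energies are told in electronic energy and a barrier is measured from the complex of the two partners, save where something else is named.

I turn to the path, starting from the reactant end. Where does the transition state lie? The transition state is reached at 38% of the stretch of the path in which the bonds change. How high is it? The climb comes out as a 24.4 kcal/mol barrier above the complex of the two partners, in electronic energy at B3LYP-D3(BJ)/def2-SVP in the gas phase. Beside it stands a 25.3 kcal/mol barrier above the complex of the two partners, in electronic energy at ωB97M-V/def2-TZVP//B3LYP-D3(BJ)/def2-SVP in the gas phase. How far have the two forming bonds come at that point? At the transition state the two forming bonds stand, on average, at 31% of their change in bond order; under 40% counts as early and over 60% as late, so it is early; the per cent of the stretch measures something else, the place on the way. The path runs in one stage.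

The atoms to watch next are C1 and C7, then N8 and C4. Once 51% of the stretch of the path in which the bonds change lies behind, the electronic energy at B3LYP-D3(BJ)/def2-SVP in the gas phase has come to 21.6 kcal/mol above the complex of the two partners; C1-C7 measures 1.99 Å (bond order 0.54), N8-C4 measures 2.09 Å (0.46). I stay with the same four atoms. Once 99% of that stretch lies behind, the energy has come to -14.5 kcal/mol; C1-C7 measures 1.56 Å (bond order 0.93), N8-C4 measures 1.51 Å (1.01). At 99% of that stretch the path is not yet at its end: the energy there lies 17.1 kcal/mol above the minimum at the product end of the path. The calculation gives a reaction energy that comes to -31.6 kcal/mol between the minima at the two ends of the path, in electronic energy at B3LYP-D3(BJ)/def2-SVP in the gas phase.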